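The bonds to make in `[CH:7]#[N+:5][CH2-:8].C[C:6]#[C:4]c1ccccc1Cl>>C[C:6]1=[C:4](c2ccccc2Cl)[CH2:8][N:5]=[CH:7]1` are C7-C6 and C8-C4, and none has to break. As drawn, from left to right, this step is a 1,3-dipolar cycloaddition of a nitrile ylide to an alkyne. The ylide is a chain of three atoms: C7 carries one hydrogen and a triple bond to N5, N5 bears the formal positive charge, and a single bond joins N5 to C8, a methylene end with the formal negative charge. The alkyne has a substituent on each end of its triple bond. C6 bears a methyl group, and C4 bears a phenyl ring with a chlorine on the ring carbon next to the point of attachment. C7 of the ylide meets the methyl-bearing C6, and the methylene end C8 meets the aryl-bearing C4. New in the product is a five-membered ring of C6, C4, C8, N5 and C7. C6-C4 is a double bond there, with the methyl group on C6 and the aryl ring on C4. The ylide's triple bond has become a double bond between N5 and C7, and the formal charges are gone. Electronic energies in the gas phase, barriers from the separated molecules; both levels on geometries from B3LYP-D3(BJ)/def2-SVP. This step's barrier reads 13.3 kcal/mol at B3LYP/def2-SVP and 6.0 kcal/mol at B3LYP-D3(BJ)/def2-SVP, a move by -7.3 kcal/mol. That move has a median of -6.3 kcal/mol in its class (143 steps computed alike) and runs from -9.1 kcal/mol to -5.2 kcal/mol in eight of ten: this step lies inside that span. The barrier at B3LYP-D3(BJ)/def2-SVP of a next step computed alike is estimated by its barrier at B3LYP/def2-SVP with the class's median added, give or take 2.8 kcal/mol: eight of ten or more of the counted steps lay inside. Left as it stands, this step's 13.3 kcal/mol at B3LYP/def2-SVP lies 7.3 kcal/mol from its barrier at B3LYP-D3(BJ)/def2-SVP; the class's median added gives a sum of 7.0 kcal/mol, 1.0 kcal/mol away: within the allowance. None of the 143 steps counted is this step.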